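Bonds to settle in `C=[C:5]([C:7](O)=[O:6])[C:8](C)=O>>C=[C:5]=[C:7](O)[O:6][C:8](C)=O`: C8-O6 has to be made, C8-C5 has to be broken. A class means here the same pattern of bonds that form, break or change their order, between the same elements; its members are steps of two public data sets, computed anew.

The reactant is a small open-chain molecule with no ring in it, built around C5. C5 is an alkene carbon: it carries a double bond to a terminal methylene carbon, which bears no label, and two single bonds, one to C7 and one to C8. C7 is the carbon of a carboxylic acid group: it holds a hydroxyl group and the doubly bound oxygen O6. C8 is the carbon of an acetyl group: it holds a methyl group and its own doubly bound oxygen, which has no label either. So C5 stands between two carbonyl carbons.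

Four atoms carry the change, joined as drawn in the order C8, C5, C7, O6, and the two ends of that chain are the pair that has to bond. One bond forms and one breaks: the acetyl group passes as a unit from C5 to O6, so C8-C5 breaks and C8-O6 forms, while C8 keeps its methyl group and its carbonyl oxygen. C7-C5 rises to a double bond, and C7-O6 drops to a single bond. At the saddle point C8, C5, C7 and O6 form a ring of four atoms.

The product is an allene: the methylene carbon, C5 and C7 are linked by two consecutive double bonds, C7 bears the hydroxyl group and O6, and O6 now carries the acetyl group as an ester oxygen.

Counted from the minimum at the reactant end of the path: electronic energies, gas phase, geometries from B3LYP-D3(BJ)/def2-SVP throughout. At B3LYP/def2-SVP this step's barrier is 63.9 kcal/mol, at B3LYP-D3(BJ)/def2-SVP 64.4 kcal/mol: a move by +0.5 kcal/mol. Among the 241 steps of its class computed alike the median move is +0.3 kcal/mol; between -0.4 kcal/mol and +0.7 kcal/mol lie eight of ten: this step lies inside that span. Between B3LYP/def2-SVP and B3LYP-D3(BJ)/def2-SVP the class's median move is small, +0.3 kcal/mol: on a next step of this class computed alike it is the allowance that counts: 0.7 kcal/mol around the barrier at B3LYP/def2-SVP with the median added, as in eight of ten or more of these steps. This step's own sum, 64.2 kcal/mol, misses its barrier at B3LYP-D3(BJ)/def2-SVP by 0.2 kcal/mol: within the allowance; with nothing added the two barriers lie 0.5 kcal/mol apart; this step is itself among the 241 steps counted.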